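Which bonds have to be broken and which made in `Fc1ccc([C:4]2=[C:1](Cl)[C:3](=[O:6])[C:2](=[O:7])[O:10]2)cc1>>[O+:7]#[C-:2].Fc1ccc([C:4](=[O:10])[C:1](Cl)=[C:3]=[O:6])cc1`? Start with the breaking: O10-C2 and C2-C3 break. These are the two ring bonds on either side of C2, and C2 leaves with O7 as `[C-]#[O+]`. And what gets made? You find no new link between atoms that were apart: every other pair of atoms joined in the products is already joined in `O=C1OC(c2ccc(F)cc2)=C(Cl)C1=O`. The rest of the work is a change of bond type along the atoms that remain.

So look at the ring as drawn. It has five members: C4, C1, C3, C2 and O10. C4 carries the fluorophenyl group, C1 carries the chlorine, C3 carries O6 as a ketone oxygen, and C2 carries O7 as the carbonyl oxygen of a lactone. O10 links C2 to C4, and C1-C4 is the double bond of the ring.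

Now go round the atoms one at a time. O10 has two neighbours in the ring, and in `[O:6]=[C:3]=[C:1](Cl)[C:4](=[O:10])c1ccc(F)cc1` it has one, C4. O10-C4 rises to a double bond, which turns C4 into a ketone carbon holding the fluorophenyl group. What has to give at C4? C1-C4 drops to a single bond. And C1? C3-C1 rises to a double bond. C3 now has two neighbours, C1 and O6, so the open chain ends in a ketene, with the chlorine on its inner carbon. That leaves C2, with O7 as its sole neighbour: C2-O7 rises to a triple bond. One ring has become two molecules.

How high is the pass between that ring and those two products? No structure was relaxed in a solvent: each number there rests on single points at the gas-phase geometries and is set against the gas phase; energies are electronic, at B3LYP-D3(BJ)/def2-SVP, the barrier counted from the minimum at the reactant end of the path; 0.5 kcal/mol or less counts as about the same. For this ring opening the calculation finds a barrier of 35.4 kcal/mol in the gas phase. In acetonitrile the conductor-like model raises the barrier by 3.0 kcal/mol and SMD raises it by 4.2 kcal/mol. In toluene the conductor-like model raises the barrier by 1.6 kcal/mol and SMD raises it by 2.7 kcal/mol. Acetonitrile leaves the barrier 1.4 kcal/mol above where toluene leaves it, both in the conductor-like model. Charges are IAO charges. The labelled atoms are the ring atoms C1, C2, C3, C4 and O10 with the carbonyl oxygens O6 and O7 as drawn: O10-C2 and C2-C3 break, O10-C4 and C3-C1 rise to double bonds, C2-O7 rises to a triple bond, C1-C4 drops to a single bond, and C3-O6 is drawn double on both sides. The labelled atoms bear about as much charge, whatever its sign, at the transition state as at the reactant end of the path. Take 100 steps computed alike whose labelled atoms bear about as much charge, signs aside, at the transition state: acetonitrile in the conductor-like model lowers the barrier in 51 of them, leaves it about the same in 33 and raises it in 16; this step is among the 16 with the higher barrier; in SMD acetonitrile raises this step's barrier.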